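The structure is `[n:8]1(S(=O)(=[O:9])c2cnccc2)cc([c:4]([c:1]1-[c:10]1[cH:6]ccn[c:5]1[F:3])[CH3:7])CNC`. Its walk begins at the methylamino group, which hangs on a methylene arm from a carbon of the pyrrole ring. From that carbon the path runs past a ring carbon bearing hydrogen to N8, which carries the sulfonyl group and its pyridine ring. The next ring atom is C1, and C1-C10 joins the pyrrole to the fluorine-bearing pyridine ring. That bond is the moving part. No bond forms or breaks: this is the passage of two joined aromatic rings through a common plane. Next to the axis, N8 bears a sulfonyl group, C4 bears a methyl group, C5 bears a fluorine and C6 bears a hydrogen. Both energies and geometries come from the neural network potential OrbMol v2.

The forecaster counted the flanking groups and saw a biaryl substituted at three of its four ortho positions, though the five-membered ring splayed its substituents outward and eased the contacts. The forecaster took the rings at the start to sit near perpendicular without being exactly so, as weak conjugation across C1-C10 could not compete with the bulky sulfonyl group. The pyridine was thought to lean a little, its edge avoiding the sulfonyl oxygens, perhaps with help from a weak contact between H6 and O9. In the flat form, the forecaster pictured the methyl on C4 pressed against F3, a moderate clash relieved by methyl rotation and outward bending. The sulfur on N8 pressed against H6 was judged the harder contact, as the sulfur lay almost in the pyrrole plane with its oxygens above and below it. Pivoting of the sulfonyl group and stretching and bending of C1-C10 were taken to release some of that strain, while lost contacts cost a little and regained conjugation returned some energy. The verdict was a substantial barrier, short of a locking one.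

The calculation took the passage the forecaster had pictured. In the flat form N8 lines up with C6, and C4 with C5. The dihedral angle N8-C1-C10-C5 is -167° at the saddle point. The angle between the two ring planes is about 60° at the start, 6° at the saddle and about 60° at the end. The guess for the twist at the start, 70°, lay about 10° too wide. Two contacts mark the passage. At the transition state, where N8 meets C6, O9···H6 is down to 1.97 Å. Where C4 passes C5, the nearest approach is H7···F3 at 2.26 Å. The axis and the angle at C1 complete the geometry. At the transition state C1-C10 comes to 1.48 Å; it is 1.47 Å at the start and 1.47 Å at the end. The angle N8-C1-C10 reads 121° at the transition state, against 123° at the start and 123° at the end. The potential imitates ωB97M-V in def2-TZVPD.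

The energy profile comes next. Gas-phase electronic energy is meant, counted from the starting minimum. The path makes a climb of 19.1 kcal/mol to the saddle point. The path began from a single starting conformer. The guess of 16.0 kcal/mol for the barrier turned out 3.1 kcal/mol too low. Counted from the start, the final form is 1.7 kcal/mol higher. From the final form, the path faces a return barrier of 17.4 kcal/mol. The passage with N8 facing C5 was not computed.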